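`[F:4][C:1][F:9].CC(C)(C1CC1)[C:5]#[CH:2]`

Notes for later, on one step. Start with what hangs on the reacting atoms. C1 is the carbene carbon, and the only things on it are the two fluorines, F4 and F9. C2 is the terminal alkyne carbon and carries one hydrogen. C5 is the internal alkyne carbon, and its one neighbour outside the triple bond is a carbon holding two methyl groups and a cyclopropyl ring. So the two alkyne carbons that C1 has to reach are different: one bears a hydrogen, the other that branched group.

Written out, the step is `[F:4][C:1][F:9].CC(C)(C1CC1)[C:5]#[CH:2]>>CC(C)(C1CC1)[C:5]1=[CH:2][C@@:1]1([F:4])[F:9]`.

As drawn, from left to right, this step is an addition of a singlet carbene to an alkyne (a cyclopropene forms).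

C1-C2 forms and C1-C5 forms. Nothing is drawn as breaking: C2-C5 is a triple bond on the left and is drawn as a double bond on the right. On the right, C1 has four bonds: two to fluorine, one to C2, one to C5. C2 keeps its hydrogen, and C5 keeps its branched group. The drawn product carries a second three-membered ring next to the cyclopropyl one.

Three things stay open: where the transition state lies on the path, how high it stands, and how far the two new bonds have come there.

Two conventions before any numbers. Barriers are counted from the complex of the two partners; unless something else is named they are given in electronic energy, in the gas phase, at B3LYP-D3(BJ)/def2-SVP. The bond orders are of Wiberg's kind, in the IAO basis.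

Now along the path, from the reactant end. The atom to watch is C1, with C2 and C5 as the carbons it has to reach: at 24% of the stretch of the path in which the bonds change the electronic energy at B3LYP-D3(BJ)/def2-SVP in the gas phase is 7.5 kcal/mol above the complex of the two partners, with C1-C2 at 2.66 Å (bond order 0.15), C1-C5 at 2.29 Å (0.16).

Where does the transition state lie? The transition state comes at 44% of the stretch of the path in which the bonds change.

How high is that saddle point? The calculation puts the climb at a 10.3 kcal/mol barrier in electronic energy above the complex of the two partners at B3LYP-D3(BJ)/def2-SVP in the gas phase. Right beside it stands a 15.4 kcal/mol barrier in electronic energy above the complex of the two partners at ωB97M-V/def2-TZVP//B3LYP-D3(BJ)/def2-SVP in the gas phase.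

How far have the two forming bonds come at the transition state? The two forming bonds have made 38% of their change in bond order at the transition state, on average: by that measure (under 40% early, over 60% late) it is early; where it lies on the way, in per cent of the stretch, is another measure. The path runs in one stage.

Then C1 once more, with C2 and C5: at 49% of the stretch of the path in which the bonds change the electronic energy at B3LYP-D3(BJ)/def2-SVP in the gas phase is 9.8 kcal/mol above the complex of the two partners, with C1-C2 at 2.41 Å (bond order 0.44), C1-C5 at 1.84 Å (0.53).

The point at 49% of that stretch is not the path's end: its energy stands 62.2 kcal/mol above the minimum at the product end of the path. The whole step carries a -52.4 kcal/mol reaction energy in electronic energy between the minima at the two ends of the path at B3LYP-D3(BJ)/def2-SVP in the gas phase.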